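`[CH:1]#[CH:6].CC(C)(C)[S:8][OH:2]>>CC(C)(C)[S@:8]([CH:6]=[CH2:1])=[O:2]`

C1-H2 and C6-S8 have to form and O2-H2 has to break: H2 leaves O2 and lands on C1, while S8 takes hold of C6, all in this one step. Two molecules go in. One is ethyne: C1 and C6 are joined by the triple bond, each carries a single hydrogen, and neither carbon has any other group on it. The labels are what tell C1 and C6 apart, as the two carbons are the same kind of atom in the drawing. The other molecule is a sulfenic acid: S8 sits between a tert-butyl group and O2, and O2 has H2 as its only other neighbour. The tert-butyl group is joined to S8 through its quaternary carbon, which bears three methyl groups. In the product C1-C6 drops to a double bond, C1 holds two hydrogens, and S8 is a sulfoxide sulfur, drawn with a double bond to O2 and with a vinyl group attached through C6.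

We have computed 38 reactions of this reaction's class ourselves and counted them into a card (a summary in numbers, counted over reactions of one class); as drawn, each of them is a syn addition of a sulfenic acid to an alkyne over five centres, giving the vinyl sulfoxide; these reactions all pair ethyne or a terminal alkyne with methanesulfenic acid or another sulfenic acid; they have 5 to 9 non-hydrogen atoms in all. Among the card's reactions the group on the triple bond and the group on the sulfur of a sulfenic acid change. Electronic energies throughout, at ωB97M-V/def2-TZVP//B3LYP-D3(BJ)/def2-SVP in the gas phase; barriers are measured from the separated molecules. On the card the middle eight tenths of the barriers run from 8.6 kcal/mol to 15.7 kcal/mol, around a median of 13.2 kcal/mol. With each member left out in turn, the median of the others misses its barrier by 1.9 kcal/mol on the mean and comes within two kcal/mol for 61% of them. This reaction's own estimate, made without it, is 13.1 kcal/mol. This reaction's own calculation finds a barrier of 13.9 kcal/mol. This reaction's barrier falls inside the span of eight of ten of the card's barriers. The estimate missed by 0.8 kcal/mol, too low; that is smaller than the card's mean error of 1.9 kcal/mol. At the saddle point, in eight of ten of the card's reactions C1-H2 measures between 1.43 Å and 1.59 Å; the card's estimate is 1.45 Å, the calculated length 1.51 Å; in eight of ten of the card's reactions C6-S8 measures between 2.32 Å and 2.42 Å; the card's estimate is 2.38 Å, the calculated length 2.36 Å; in eight of ten of the card's reactions O2-H2 measures between 1.08 Å and 1.17 Å; the card's estimate is 1.16 Å, the calculated length 1.12 Å.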